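Both reactants, `C[C@@H:3]1[CH:7]=[C:1](C2CC2)[CH2:4][S:9]1(=O)=O` and `C[C@H:3]1[CH:7]=[C:1](C2CCC2)[CH2:4][S:9]1(=O)=O`, are five-membered cyclic sulfones. Going round the ring: S9 carries the two oxygens and is bonded to C3 and C4. C3 bears a methyl group, C4 is a methylene, and C7 carries one hydrogen and is double-bonded to C1. C1 bears the group that varies: cyclopropyl in one member, cyclobutyl in the other. Reading the drawn change, C3-S9 and C4-S9 break and sulfur dioxide leaves. C3-C7 rises to a double bond, C1-C4 rises to a double bond, and C7-C1 drops to a single bond. The varied group sits on C1, which holds no bond to sulfur, right next to C4, which loses one.

The forecaster reasoned that the bent ring bonds of the cyclopropyl group could donate into the neighbouring unsaturated system. It expected this help to be present in the reactant already and to grow only slightly as the diene develops. The forecaster thought the cyclobutyl group would bring a small effect in the opposite direction. It judged both effects secondary, with the group a spectator to the bond-breaking itself. The forecaster concluded that the two barriers would be the same, with a small residual gap that should leave the cyclopropyl member marginally below.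

What follows is electronic energy at ωB97M-V/def2-TZVP on geometries from B3LYP-D3(BJ)/def2-SVP in the gas phase wherever nothing else is named, with each barrier counted from the reactant at its lowest located minimum. For the pair of barriers, the blind forecast that the two barriers would come out about the same does not hold: the barrier in electronic energy above the reactant at its lowest located minimum at ωB97M-V/def2-TZVP//B3LYP-D3(BJ)/def2-SVP in the gas phase for the cyclopropyl member, 32.8 kcal/mol, is lower than that for the cyclobutyl member, 34.5 kcal/mol. The blind forecast of 0.4 kcal/mol for the gap between the two barriers in electronic energy above the reactant at its lowest located minimum at ωB97M-V/def2-TZVP//B3LYP-D3(BJ)/def2-SVP in the gas phase came out 1.3 kcal/mol too small. Member against member, the barrier in electronic energy above the reactant at its lowest located minimum at ωB97M-V/def2-TZVP//B3LYP-D3(BJ)/def2-SVP in the gas phase of the cyclopropyl member lies 1.7 kcal/mol below that of the cyclobutyl member.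

Now each transition state. Bond orders are Wiberg bond orders in the IAO basis and charges are IAO charges, at B3LYP-D3(BJ)/def2-SVP. The bond to look at next is C4-S9, one atom from the varied group, and then C3-S9 on the other side of the sulfur. C3-S9 is further along than C4-S9 at the transition state of the cyclopropyl member, and C3-S9 is further along than C4-S9 at the transition state of the cyclobutyl member. On the position along the path, the transition state is central in both members. Setting the two saddle points side by side, the two members are about the same in the mean share of their change in bond order that the two breaking bonds have made, the charge on C3, the charge on C4, the charge on S9 and the synchronicity, all at the transition state.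

The step ends at `C=C(/C=C/C)C1CC1` or `C=C(/C=C/C)C1CCC1`, each with `O=S=O`. At that end of the path, the reaction energy in electronic energy between the separate, relaxed molecules of the two sides at ωB97M-V/def2-TZVP//B3LYP-D3(BJ)/def2-SVP in the gas phase for the cyclobutyl member, 18.8 kcal/mol, and that for the cyclopropyl member, 18.3 kcal/mol, are about the same.

Last item for later me: how much the barrier pair hangs on the method. The barrier in electronic energy above the reactant at its lowest located minimum at B3LYP-D3(BJ)/def2-SVP in the gas phase for the cyclobutyl member, 19.7 kcal/mol, is higher than that for the cyclopropyl member, 18.3 kcal/mol.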